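Straight off the drawing, `[cH:2]1[cH:1][n:4][n:7][cH:11][n:5]1.O=C(C1CC1)[CH:6]=[CH2:8]>>O=C(C1CC1)[C@H:6]1[C@@H:1]2[CH:2]=[N:5][C@@H:11]([N:7]=[N:4]2)[CH2:8]1`: on the alkene side the reacting atoms are C6, which carries one hydrogen and the carbonyl carbon of a cyclopropyl ketone, and C8, a bare methylene end; on the ring side they are C1, with C2 and N4 as neighbours, and C11, which sits between N5 and N7, each of these two with one hydrogen.

As drawn, from left to right, this step is a Diels-Alder reaction of an azine with an alkene.

The azine is a six-membered ring of three carbons and three nitrogens. N4 and N7 are the adjacent pair, and N5 stands alone across the ring from them. The alkene is a vinyl ketone, with the cyclopropyl ring on the far side of the carbonyl. The product side is one bicyclic molecule. Two bonds are new there: C1-C6 and C11-C8. No bond breaks as drawn. C1 and C11 are the bridgeheads, linked by three two-atom bridges: C2 with N5, N4 with N7, C6 with C8. C6-C8 drops to a single bond. N4-N7 and C2-N5 each rise to a double bond. C1-N4, N7-C11, C2-C1 and C11-N5 each drop to a single bond. C1, C11 and C6 are drawn as stereocentres in the product.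

The two levels differ in how the energy is computed, not in the structures: the geometries are those of B3LYP-D3(BJ)/def2-SVP; the comparison is of electronic energies in the gas phase; reaction energies are differences between the separate, relaxed molecules of the two sides.

From B3LYP-D3(BJ)/def2-SVP to ωB97M-V/def2-TZVP this step's reaction energy goes from -14.8 kcal/mol to -18.8 kcal/mol: the reaction energy shifts by -4.0 kcal/mol.

Over 586 counted steps of this class, the same change of level shifts the reaction energy by -3.8 kcal/mol in the median, by -5.1 kcal/mol to -2.7 kcal/mol in eight of ten; this step is among those counted and lies inside that span.

For a further step of this class, the estimate of the reaction energy at ωB97M-V/def2-TZVP is the value at B3LYP-D3(BJ)/def2-SVP less 3.8 kcal/mol, usually to within 1.3 kcal/mol, as far as that span reaches from the median; such a margin covers the move from one level to the other and says nothing of the error left at the second.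

Applied to this step, the rule turns -14.8 kcal/mol into -18.6 kcal/mol (less 3.8 kcal/mol); the value computed at ωB97M-V/def2-TZVP is -18.8 kcal/mol, a gap of 0.2 kcal/mol, inside the margin.

How often such an estimate holds was counted on some computed cases of the class; for further cases it may hold less often.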